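Bonds to make in `c1ccc([C:6]#[N+:2][S-:5])cc1.Cl[C:8]#[CH:3]>>Cl[c:8]1[c:6](-c2ccccc2)[n:2][s:5][cH:3]1`: C6-C8 and S5-C3. Nothing breaks outright. The phenyl group stays on C6, the chlorine stays on C8 and the hydrogen stays on C3. S5 and C6 are the two ends of the chain through N2, C3 and C8 are the two carbons of the triple bond on the right-hand partner, so a five-membered ring closes. C6-N2 and C8-C3 are triple as drawn on the left, and on the right both are ring bonds. The step drawn here, read from left to right, is a 1,3-dipolar cycloaddition of a nitrile sulfide to an alkyne.

Note on the structures: the saddle point and the minima on both sides were optimised at B3LYP-D3(BJ)/def2-SVP, in the gas phase. Every other level below is a single point on those geometries. How high is the saddle point above the two reactants at the geometry's own level? What does each other level give for this same saddle point? And how far does each of those numbers stand from the first one? Unless something else is named, barriers are counted from the separated molecules and given in electronic energy, in the gas phase, at B3LYP-D3(BJ)/def2-SVP.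

Start with the level that found the structures, where the calculation gives an 8.6 kcal/mol barrier at B3LYP-D3(BJ)/def2-SVP in the gas phase, in electronic energy, above the separated molecules. The first single point comes to a 16.3 kcal/mol barrier at B3LYP/6-31G(d)//B3LYP-D3(BJ)/def2-SVP in the gas phase, in electronic energy, above the separated molecules. The second has an 8.7 kcal/mol barrier at B3LYP-D3(BJ)/6-31G(d)//B3LYP-D3(BJ)/def2-SVP in the gas phase, in electronic energy, above the separated molecules. Then comes a 10.8 kcal/mol barrier at B3LYP-D3(BJ)/def2-TZVP//B3LYP-D3(BJ)/def2-SVP in the gas phase, in electronic energy, above the separated molecules. The fourth single point yields an 8.3 kcal/mol barrier at PBE0-D3(BJ)/def2-SVP//B3LYP-D3(BJ)/def2-SVP in the gas phase, in electronic energy, above the separated molecules. The fifth returns a 12.4 kcal/mol barrier at ωB97M-V/def2-TZVP//B3LYP-D3(BJ)/def2-SVP in the gas phase, in electronic energy, above the separated molecules.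

Now the product end of the path, levels in the same order. The geometry's own level has a reaction energy of -83.4 kcal/mol at B3LYP-D3(BJ)/def2-SVP in the gas phase, in electronic energy, between the separate, relaxed molecules of the two sides. The first single point comes to a reaction energy of -77.1 kcal/mol at B3LYP/6-31G(d)//B3LYP-D3(BJ)/def2-SVP in the gas phase, in electronic energy, between the separate, relaxed molecules of the two sides. The second has a reaction energy of -85.1 kcal/mol at B3LYP-D3(BJ)/6-31G(d)//B3LYP-D3(BJ)/def2-SVP in the gas phase, in electronic energy, between the separate, relaxed molecules of the two sides. Then comes a reaction energy of -81.0 kcal/mol at B3LYP-D3(BJ)/def2-TZVP//B3LYP-D3(BJ)/def2-SVP in the gas phase, in electronic energy, between the separate, relaxed molecules of the two sides. The fourth yields a reaction energy of -93.4 kcal/mol at PBE0-D3(BJ)/def2-SVP//B3LYP-D3(BJ)/def2-SVP in the gas phase, in electronic energy, between the separate, relaxed molecules of the two sides. The fifth returns a reaction energy of -90.2 kcal/mol at ωB97M-V/def2-TZVP//B3LYP-D3(BJ)/def2-SVP in the gas phase, in electronic energy, between the separate, relaxed molecules of the two sides.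

Back to the saddle point, and the distance of each barrier from the geometry's own number. How far off is the first single point? Set against B3LYP-D3(BJ)/def2-SVP, B3LYP/6-31G(d)//B3LYP-D3(BJ)/def2-SVP raises the barrier, counted from the separated molecules, by 7.7 kcal/mol; both barriers are in electronic energy in the gas phase. And the second? Set against B3LYP-D3(BJ)/def2-SVP, B3LYP-D3(BJ)/6-31G(d)//B3LYP-D3(BJ)/def2-SVP moves the barrier, counted from the separated molecules, by 0.1 kcal/mol: the two values count as about the same; both barriers are in electronic energy in the gas phase. For the third, set against B3LYP-D3(BJ)/def2-SVP, B3LYP-D3(BJ)/def2-TZVP//B3LYP-D3(BJ)/def2-SVP raises the barrier, counted from the separated molecules, by 2.2 kcal/mol; both barriers are in electronic energy in the gas phase. For the fourth, set against B3LYP-D3(BJ)/def2-SVP, PBE0-D3(BJ)/def2-SVP//B3LYP-D3(BJ)/def2-SVP moves the barrier, counted from the separated molecules, by 0.3 kcal/mol: the two values count as about the same; both barriers are in electronic energy in the gas phase. Finally, set against B3LYP-D3(BJ)/def2-SVP, ωB97M-V/def2-TZVP//B3LYP-D3(BJ)/def2-SVP raises the barrier, counted from the separated molecules, by 3.8 kcal/mol; both barriers are in electronic energy in the gas phase.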